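`C=[C:5]1C[N:3]=[C:1](N)[O:8]1`

An amino group sits on C1 and an exocyclic methylene group on C5 in the reaction `C=[C:5]1C[N:3]=[C:1](N)[O:8]1>>C=[C:5]1C[N:3]1[C:1](N)=[O:8]`. The steps classed with this one are steps that start from one molecule, taken from two public data sets and computed anew; they share one pattern of bonds with it: a carbon-nitrogen bond forms, a carbon-oxygen bond breaks, a carbon-oxygen single bond becomes a double bond and a carbon-nitrogen double bond becomes a single bond. For the class it counts which bonds change and which of them share an atom, nothing else in the molecule; no member has more than 9 non-hydrogen atoms.

What is the reactant? It is a five-membered ring of C5, a ring methylene carbon, N3, C1 and O8. C1 lies between N3 and O8, double-bonded to N3 and single-bonded to O8, and carries the amino group. C5 is joined to O8 and to the ring methylene carbon, and is double-bonded to the exocyclic methylene carbon. N3 bears no hydrogen and links C1 to the ring methylene carbon.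

Which bonds change? C5-N3 forms, between two atoms that are both attached to the ring methylene carbon. C5-O8 breaks, and the five-membered ring opens at oxygen. C1-O8 rises to a double bond, and C1-N3 drops to a single bond.

How are the reacting atoms linked at the saddle point? C5, N3, C1 and O8 form a ring of four atoms there.

What is new in the product? It holds a three-membered ring of C5, N3 and the ring methylene carbon. N3 bears C1 outside that ring, C1 bears O8 as a terminal oxygen beside the amino group, and C5 has N3 in the place of O8.

In this class one molecule passes through the saddle point; its barriers here are measured from the minimum at the reactant end of the path, at B3LYP-D3(BJ)/def2-SVP, on that level's own geometries and harmonic frequencies, the gas ideal at 1 atm, 298.15 K. Zero-point energy, thermal enthalpy and entropy all change on the way up; the first two changes, and minus the temperature times the third, make the electronic barrier a free energy of activation. This step's barrier: 66.6 kcal/mol in electronic energy, 63.0 kcal/mol in free energy; the correction is -3.6 kcal/mol. -0.9 kcal/mol is the entropy term by itself: translation and nearly all rotation of the single molecule carry through to the saddle point unchanged. Four in five of 46 counted steps of the class show a correction from -3.6 kcal/mol to -0.4 kcal/mol, median -1.9 kcal/mol; this step's correction lies at the lower end of that range. To estimate a further step of this class, take 1.9 kcal/mol off its electronic barrier and expect to be within 1.7 kcal/mol, as for at least four in five counted steps. Checked on this step itself: 64.7 kcal/mol from the rule, 63.0 kcal/mol from the calculation, a distance of 1.7 kcal/mol, inside the margin.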